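Let us begin with what the forecaster had on the board: the two structures, the bonds that change, the level, the medium and the questions to answer. It had no energy, no distance and no bond order from the calculation. So we write the step down as it saw it: `c1coc(/[CH:1]=[CH:4]/[CH:7]=[CH:5]/COC[CH:6]=[CH2:8])n1>>c1coc([C@@H:1]2[CH2:8][C@H:6]3COC[C@@H:5]3[CH:7]=[CH:4]2)n1`

As drawn, from left to right, this step is an intramolecular Diels-Alder reaction.

We read the left side slowly. C1 carries the oxazole ring and is double-bonded to C4. A single bond joins C4 to C7, and C7 is double-bonded to C5. From C5 a chain runs through a methylene group, the ether oxygen and a second methylene group to C6, and C6 and C8 make up a terminal vinyl group. On the right, C5-C6 and C1-C8 are the new bonds. C7-C4 rises to a double bond, and C5-C7, C4-C1 and C6-C8 each drop to a single bond. The product holds a five-membered ring containing the ether oxygen, fused to a six-membered carbon ring.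

Now we follow the forecaster's reasoning from those drawings. The forecaster judged the dienophile to be unactivated. It reasoned that the oxazolyl group would do little to activate the diene. The forecaster reasoned that the trans ring fusion would twist the short ether tether and add some extra cost to the barrier. All of that should feed into one estimate of the height. The forecaster expected C5-C6 to be the shorter of the two distances at the saddle point because that bond closes the ring through the tether; C1-C8 should be the longer. It also expected a central transition state, with both bonds clearly forming and neither near its final length.

With that on the board, we can turn to the calculation, taking energies to begin with. The level is ωB97X-D/def2-TZVP//B3LYP-D3(BJ)/def2-SVP in the gas phase, the energies are given in electronic energy and a barrier is counted from the reactant at its lowest located minimum, unless something else is named. The balance of the whole step comes out as a reaction energy of -31.0 kcal/mol at ωB97X-D/def2-TZVP//B3LYP-D3(BJ)/def2-SVP in the gas phase, in electronic energy, between the reactant and the product, each at its lowest located minimum. For the climb from the open chain, the calculation finds a 27.4 kcal/mol barrier at ωB97X-D/def2-TZVP//B3LYP-D3(BJ)/def2-SVP in the gas phase, in electronic energy, above the reactant at its lowest located minimum. The blind forecast of 27.0 kcal/mol for the barrier in electronic energy above the reactant at its lowest located minimum at ωB97X-D/def2-TZVP//B3LYP-D3(BJ)/def2-SVP in the gas phase was 0.4 kcal/mol too low, which counts as a hit.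

Next we look at the saddle point itself. The optimised structure has a single imaginary frequency of 452i cm-1, and its ring fusion is trans. The path has a single stage. In the motion across the saddle, of the stretching of the two forming bonds in the imaginary mode, C5-C6 makes up 53%.

We take the two forming bonds one at a time. The bond that closes the oxygen ring shows a C5-C6 distance of 2.11 Å at the transition state. The forecast of 2.15 Å for C5-C6 was 0.04 Å too long, which counts as a hit. On the bond to the vinyl terminus, the computed structure has a C1-C8 distance of 2.34 Å. The forecast of 2.40 Å for C1-C8 was 0.06 Å too long, which counts as a hit. For scale, the closed rings carry a C5-C6 distance of 1.53 Å at the product end of the path and a C1-C8 distance of 1.56 Å.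

Distances alone leave one question open on the board: how far along the path does this structure stand? The bond orders are of Wiberg's kind, in the IAO basis and the charges are IAO charges, at B3LYP-D3(BJ)/def2-SVP. The two new bonds carry a C5-C6 bond order of 0.40 at the transition state and a C1-C8 bond order of 0.33. In the old diene chain we read a C7-C4 bond order of 1.43, a C5-C7 bond order of 1.41 and a C4-C1 bond order of 1.42. The vinyl group shows a C6-C8 bond order of 1.49. Scaled against the whole path, C5-C6 stands at 40% of its change in bond order, and C1-C8 stands at 34% of its change in bond order. On average the two forming bonds stand at 37% of their change in bond order. The blind forecast that the transition state would be central does not hold: the saddle point is early.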